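In `C(N([C:8](c1c(C)cccc1)=[CH2:6])c1c(C)cccc1C)(CCl)=O.C[C:3](C)C>>[C:8](N(C(CCl)=O)c1c(cccc1C)C)([CH2:6][C:3](C)(C)C)c1ccccc1C` the one bond to make is C6-C3, and no bond is drawn as breaking. C6-C8 falls to a single bond. The change drawn is an attack of a carbon radical on the methylene end of a vinyl arene.

Now for what stands on those atoms. C6 is the methylene end of the substrate's double bond, carrying two hydrogens and its link to C8. C8 carries the nitrogen and a benzene ring with a methyl group right next to the point of attachment. That nitrogen also bears a chloroacetyl group and a second benzene ring, this one with a methyl group on each side of the attachment point. C3 is the radical centre of the tert-butyl radical and carries three methyl groups. In the product, C3 has four carbon neighbours and the radical centre is drawn on C8.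

As a synthetic chemist, I have plain questions here. How far apart are C6 and C3 in the transition state? How much has the double bond stretched there? What does the step cost, and where does it end?

The saddle point shows a C6-C3 length of 2.31 Å in the transition structure, next to C6-C8 measuring 1.36 Å at the saddle. On the substrate side the optimised structure shows C6-C8 at 1.33 Å at the reactant end of the path. The product side has a C6-C8 separation of 1.50 Å at the product end of the path, with C6-C3 of length 1.56 Å at the product end of the path.

That leaves the energy. For these numbers, the measure is gas-phase electronic energy, from the two partners' complex. Coordinates and energies were computed with a neural network potential, OrbMol v2. The step costs a barrier of 3.7 kcal/mol. For the step as a whole, the computation returns a reaction energy of -27.0 kcal/mol between the minima at either end. The barrier starts from a single arrangement and conformer of the partners, and a lower one is not ruled out. The potential was fitted to ωB97M-V/def2-TZVPD.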